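Which bonds change, between which atoms, in the step `CO[C:1](C)=[C:3]=O.C1CC1[CH:6]=[O:4]>>CO[C@@:1]1(C)[C:3](=O)[O:4][C@@H:6]1C1CC1`, and how high is its barrier? C1 of the ketene `CO[C:1](C)=[C:3]=O` bears a methoxy group and a methyl group, and its third link is a double bond to C3. C3 stands between two double bonds, one to C1 and one to its own oxygen, and carries no other group. The partner `[O:4]=[CH:6]C1CC1` is an aldehyde: C6 bears one hydrogen and a cyclopropyl ring, and its double bond goes to O4.

The step drawn here, read from left to right, is a [2+2] cycloaddition of a ketene with a carbonyl compound to a beta-lactone.

Two bonds form, and each joins one molecule to the other. C1 bonds to the aldehyde carbon: C1-C6 forms. C3 bonds to the aldehyde oxygen: C3-O4 forms. The double bonds between these atoms are the ones that change: C1-C3 drops to a single bond, and C6-O4 drops to a single bond. The double bond from C3 to its own oxygen stands in the product as it stands in the ketene, and no bond within the methoxy group, the methyl group or the cyclopropyl ring changes.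

The product `CO[C@@:1]1(C)[C:3](=O)[O:4][C@@H:6]1C1CC1` holds one new ring, and that ring has four members: three carbons and one oxygen. Neither reactant holds a stereocentre, whereas C1 and C6 are both stereocentres in the product as drawn. C1 now bears the methoxy group, the methyl group, C3 and C6; C3 bears O4, C1 and the carbonyl oxygen; C6 bears the hydrogen, the cyclopropyl ring, C1 and O4; and O4 links C3 to C6.

Gas phase, electronic energies, barriers from the separated molecules; the geometries come from B3LYP-D3(BJ)/def2-SVP. +3.8 kcal/mol: by so much this step's barrier moves from B3LYP-D3(BJ)/def2-SVP, 17.4 kcal/mol, to B3LYP-D3(BJ)/def2-TZVP, 21.2 kcal/mol. For that change the class's median is +3.0 kcal/mol over 357 steps computed alike; eight of ten lie between +2.2 kcal/mol and +4.1 kcal/mol; this step lies inside that span. In eight of ten or more of these steps the class's median, added to the barrier at B3LYP-D3(BJ)/def2-SVP, gave the barrier at B3LYP-D3(BJ)/def2-TZVP to within 1.1 kcal/mol: on a next step of the class computed alike allow for that much. On this step itself 17.4 kcal/mol with the median added gives 20.4 kcal/mol, 0.8 kcal/mol from the 21.2 kcal/mol at B3LYP-D3(BJ)/def2-TZVP: within that allowance.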